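What changes in each of the two reactions written out next, and where does the calculation place the gap between them?

The first reaction is `C/[CH:2]=[C:10](/C)N=[C:3]=[CH2:5].[H][H]>>C[CH2:2][C:10]1(C)N=[C:3]1[CH3:5]`. The second reaction is `C/[CH:13]=[CH:4]\C.C[C:14](N)=[O:8]>>C[C@@:14]1(N)[O:8][C@@H:4](C)[C@H:13]1C`.

Into the first reaction go the open chain `C/[CH:2]=[C:10](/C)N=[C:3]=[CH2:5]` and molecular hydrogen, `[H][H]`. Read along the chain from one end. A methyl group sits on C2, and C2 is double-bonded to C10. C10 bears a further methyl group and the nitrogen. The nitrogen is double-bonded to C3, and C3 is double-bonded to the terminal methylene carbon C5. C3 thus carries two double bonds, one to the nitrogen and one to C5. Ha and Hb are the two atoms of the hydrogen molecule.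

Three bonds form in this step: C2-Ha, C5-Hb and C10-C3. One bond breaks: Ha-Hb. C5-C3 drops to a single bond, and C10-C2 drops to a single bond. The hydrogen atoms therefore go to the outer carbons, C2 and C5, and the inner carbons, C10 and C3, join each other. C2 goes from one hydrogen to two, and C5 goes from two hydrogens to three.

C10 and C3 are both bonded to the nitrogen in the chain, so the new C10-C3 bond closes a three-membered ring of C10, the nitrogen and C3. The double bond from the nitrogen to C3 is drawn on both sides of the reaction. In the product, C10 bears its methyl group and an ethyl group whose methylene carbon is C2, and C3 bears a methyl group whose carbon is C5. The ring, the ethyl group and the methyl group on C3 are what the open chain lacked. At the transition state the reacting atoms form a ring of six atoms: C2, Ha, Hb, C5, C3 and C10, and back to C2.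

Each barrier is counted from the separated molecules; all stand at ωB97M-V/def2-TZVP on geometries from B3LYP-D3(BJ)/def2-SVP in the gas phase. A frequency calculation at B3LYP-D3(BJ)/def2-SVP gives the zero-point and thermal terms; the temperature is 298.15 K.

For the first reaction, in kcal/mol: 56.9 in electronic energy, 59.5 with zero-point energy, 57.4 as an enthalpy, 67.0 as a free energy (harmonic, 1 atm), 65.0 as a free energy (low modes after Grimme, 1 M).

Into the second reaction go the butene `C/[CH:13]=[CH:4]\C` and acetamide, `C[C:14](N)=[O:8]`. The butene has its double bond between C13 and C4, and each of these carbons bears a methyl group and one hydrogen. The acetamide has a carbonyl group, C14 double-bonded to O8, and C14 also bears a methyl group and an amino group.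

Two bonds form: C14-C13 and O8-C4. C4-C13 drops to a single bond, and C14-O8 drops to a single bond. The four atoms C14, O8, C4 and C13 thereby close a four-membered ring of one oxygen and three carbons. Going round that ring, C14 bears the methyl group and the amino group, and C4 and C13 each bear a methyl group and a hydrogen. The product as drawn has a defined configuration at all three ring carbons. The ring is what is new here, and the carbonyl group and the carbon-carbon double bond of the butene are gone. At the transition state the reacting atoms form a ring of four atoms.

The second reaction's barrier in kcal/mol: electronic energy 61.8; with zero-point energy 62.9; enthalpy 61.8; free energy (harmonic, 1 atm) 76.3; free energy (low modes after Grimme, 1 M) 74.1.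

At 298.15 K a move of the standard state from 1 atm to 1 M takes 1.9 kcal/mol (RT ln 24.46) off both free-energy barriers: two molecules become one saddle point in each reaction. The low modes' treatment after Grimme moves the first reaction's barrier by -0.1 and the second's by -0.3 kcal/mol in the last step, apart from the standard state.

Both drawings close a small ring that holds an atom other than carbon: nitrogen in the three-membered ring of the first reaction, oxygen in the four-membered ring of the second reaction. The first reaction forms three bonds and breaks one, and the second reaction forms two bonds and breaks none. The first product keeps a carbon-nitrogen double bond in its ring, and the second product has only single bonds in its ring. In the drawing of the first reaction, Ha and Hb move onto carbon; in the drawing of the second reaction, carbon meets carbon and oxygen meets carbon.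

Side by side, in the first reaction a hydrogen is among the atoms whose bonds form or break, in the second reaction none is; both start from two molecules and end as one; the two are paired because their electronic barriers lie within 5.0 kcal/mol, their heavy atoms within three, they share no molecule and are not of one class. The second reaction's barrier is the higher in both: by 4.9 kcal/mol in electronic energy and by 9.1 kcal/mol in free energy (low modes after Grimme, 1 M), a gap wider by 4.2 kcal/mol. Step by step, the first reaction's barrier less the second's changes by +1.5 with zero-point energy, by -1.0 on the way to enthalpy, by -4.9 on the way to free energy and by +0.2 kcal/mol in the last step; a plus raises the first reaction's barrier against the second's. Of the four steps the step to free energy moves the gap most; among pairs of this kind (a hydrogen at the changing bonds in one reaction alone; both from two molecules to one) chosen as this one is, computed alike, in which one step leads at all, it is that step in 42 of every 100; the step to free energy and zero-point energy pull against each other. Going from enthalpy to free energy (harmonic, 1 atm) moves the second reaction's barrier by +14.5 and the first reaction's by +9.6 kcal/mol: the second reaction's step is the higher by 4.9 kcal/mol. The first reaction's step from enthalpy to free energy (harmonic, 1 atm), +9.6 kcal/mol, by its parts: +8.4 from translation, +1.0 from rotation, +0.2 kcal/mol from vibrations. The second reaction's step from enthalpy to free energy (harmonic, 1 atm), +14.5 kcal/mol, by its parts: +10.7 from translation, +5.5 from rotation, -1.7 kcal/mol from vibrations. The gap between the two steps comes from the motion of whole molecules (translation and rotation), 6.8 kcal/mol; 1.9 kcal/mol of it is taken back by the vibrations; the larger of the two differences comes from the motion of whole molecules in 82 of 100 pairs of this kind in which this step leads. In 67 of 100 pairs of this kind the zero-point step is the lower where a hydrogen is among the atoms whose bonds form or break; in this pair it is the other way round; here every pair of the kind is counted, whichever step leads, and only the two zero-point steps are compared.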